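In `C1CCC([C:6]2=[CH:8][CH2:1]O[CH2:4]2)C1>>C1CCC([c:6]2[cH:8][cH:1]o[cH:4]2)C1.[H][H]`, the bonds that have to be made and broken are H4-H1, which forms, and H4-C4 and C1-H1, which break. The step drawn here, read from left to right, is a loss of dihydrogen from a five-membered ring (a 1,4-elimination across the ring). The reactant `[CH:8]1=[C:6](C2CCCC2)[CH2:4]O[CH2:1]1` is a dihydrofuran whose ring runs from C1 through C8, C6 and C4 to the oxygen, with a carbon-carbon double bond between C6 and C8. The oxygen stands between C1 and C4. Both of these are methylene carbons, each bearing two hydrogens: H1 is one of the pair on C1, and H4 is one of the pair on C4. C1 is bonded to C8, which bears one hydrogen. C4 is bonded to C6, which bears the cyclopentyl group and no hydrogen. H1 and H4 leave as dihydrogen, `[H][H]`. The ring of the product `[cH:1]1[cH:8][c:6](C2CCCC2)[cH:4]o1` is a furan: C4-C6 rises to a double bond, C8-C1 rises to a double bond, and C6-C8 drops to a single bond, while C1 and C4 each now bear one hydrogen. The geometries come from B3LYP-D3(BJ)/def2-SVP; the barriers, electronic energies in the gas phase, count from the reactant at its lowest located minimum. This step's barrier is 56.1 kcal/mol at M06-2X/def2-TZVP and 54.4 kcal/mol at ωB97M-V/def2-TZVP: it moves by -1.7 kcal/mol. Among the 266 steps of its class computed alike the median move is -1.1 kcal/mol; between -1.7 kcal/mol and -0.9 kcal/mol lie eight of ten: this step lies at the lower edge of that span. The barrier at ωB97M-V/def2-TZVP of a next step computed alike is estimated by its barrier at M06-2X/def2-TZVP with the class's median added, give or take 0.6 kcal/mol: eight of ten or more of the counted steps lay inside. By themselves this step's two barriers differ by 1.7 kcal/mol; with the median added the sum reads 55.0 kcal/mol and misses by 0.6 kcal/mol: within the allowance. This step is itself among the 266 steps counted.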